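In `FC(F)(F)c1ccc([N:7]=[N+:8]=[N-:2])cc1.COC(=O)O[CH:1]=[CH2:6]>>COC(=O)O[C@@H:1]1[N:2]=[N:8][N:7](c2ccc(C(F)(F)F)cc2)[CH2:6]1`, an aryl group sits on N7 of the azide, and a methyl carbonate group, bound through one of its oxygens, sits on C1 of the alkene. As drawn, from left to right, this step is a 1,3-dipolar cycloaddition of an azide to an alkene. The azide is a benzene ring with a trifluoromethyl group para to the nitrogen chain N7, N8, N2: N7 is the atom bonded to the ring carbon and N2 is the open end of the chain. As drawn, N8 carries a formal positive charge and N2 a formal negative charge. The alkene partner is methyl vinyl carbonate: C1 bears one hydrogen and the carbonate oxygen, and C6 is a methylene end. The product is one molecule with no formal charges, built on a five-membered ring of C1, N2, N8, N7 and C6, whose one ring double bond lies between N2 and N8. Two bonds form: N7-C6 joins the aryl-bearing nitrogen to the methylene end, and N2-C1 joins the open end of the chain to the carbon bearing the carbonate oxygen. N7-N8 drops to a single bond, and C6-C1 drops to a single bond. No bond between two atoms is gone, and the two reactants become one molecule. In the product, N7 has three single bonds, to the aryl group, N8 and C6. C1 has four different partners, namely hydrogen, the carbonate oxygen, N2 and C6, and the drawing gives it one configuration. Each reaction energy is taken between the separate, relaxed molecules of the two sides; one set of geometries, optimised at B3LYP-D3(BJ)/def2-SVP, serves both levels; all energies are electronic energies in the gas phase. At B3LYP-D3(BJ)/def2-SVP this step's reaction energy is -28.1 kcal/mol; at B3LYP-D3(BJ)/def2-TZVP it is -22.1 kcal/mol; that is a shift of +6.0 kcal/mol. Within the class, over 636 counted steps, the same change of level shifts the reaction energy by +6.8 kcal/mol in the median, by +6.1 kcal/mol to +8.1 kcal/mol in eight of ten; this step is among those counted and lies under that span. With a further step of this class in hand, the class's rule gives its reaction energy at B3LYP-D3(BJ)/def2-TZVP as the one at B3LYP-D3(BJ)/def2-SVP plus 6.8 kcal/mol, allowing 1.3 kcal/mol, that span's farthest reach from its median; that margin is on the change of level alone. For this step the rule yields -28.1 kcal/mol plus 6.8 kcal/mol, that is -21.3 kcal/mol; the calculation at B3LYP-D3(BJ)/def2-TZVP has -22.1 kcal/mol; the difference, 0.8 kcal/mol, is inside the margin; since the margin is the span's longer side, a step beyond the end nearer the median can still lie inside it.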